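What happens to the atoms in `C=[C:8]([CH:4]=O)[C:5]1=[C:2](O)C1>>C=[C:8]=[C:5]1C[C:2]1(O)[CH:4]=O`, and how high is the hurdle?

Let us take it slowly and begin with what is drawn. C4 is the carbon of a formyl group, and it sits on C8. C8 also carries a methylene end, and its third neighbour is C5. C5 lies in the ring, where a double bond joins it to C2, and C2 carries a hydroxyl group. The reactant holds a three-membered ring with its double bond inside the ring, and the third ring member is a methylene carbon.

Now read the other side of the arrow. C2 bears both the hydroxyl group and the formyl group, the ring has lost its double bond, and C8 is the central carbon of an allene, with the methylene end on one side and C5 on the other. Comparing the two drawings tells you what must change. C2-C4 forms and C8-C4 breaks. C5-C8 rises to a double bond, and C2-C5 drops to a single bond. So the formyl group moves from C8 to C2. At the transition state the reacting atoms form a ring of four atoms.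

What might one foresee from the drawings alone? The forecaster mistook C2 for the nucleophilic end of the enol, which is in fact C5, and expected C4 to act as the electrophilic carbonyl carbon. On that premise, the forecaster pictured an aldol-like approach of C2 to C4 that would build the new bond first. The forecaster expected C8-C4 to let go only once that new bond was substantially made. The forecaster concluded that the path would run through formation and then cleavage within one saddle, in two stages.

The height of the hurdle called for a second line of thought. The forecaster reasoned that a carbon migrating across a bent geometry would demand a lot and that the C8-C4 bond would be a strong one to give up. The forecaster thought that the enol at C2 and the carbonyl at C4 would lower that demand. The forecaster also reasoned that a downhill energy change and uneven bond changes would pull in opposite directions, so that the transition state would sit at a central position.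

Now let us walk along the path in the calculation. The level is B3LYP-D3(BJ)/def2-SVP in the gas phase and the energies are given in electronic energy, unless something else is named; a barrier is counted from the minimum at the reactant end of the path. By bond order is meant the Wiberg bond order in the IAO basis, by charge the IAO charge.

Keep your eye on two pairs of atoms, C2 with C4 and C8 with C4. 1% into the stretch of the path in which the bonds change, the electronic energy at B3LYP-D3(BJ)/def2-SVP in the gas phase stands at 21.6 kcal/mol above the minimum at the reactant end of the path; C2-C4 is 2.71 Å long (bond order 0.04), C8-C4 is 1.51 Å long (0.94).

Now stop at a second place on the path and look at the same two pairs of atoms. 51% into that stretch the energy stands at 67.1 kcal/mol; C2-C4 is 2.01 Å long (bond order 0.33), C8-C4 is 1.83 Å long (0.57).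

At 51% of that stretch the path is not yet at its end: the energy there lies 62.9 kcal/mol above the minimum at the product end of the path. The step has a reaction energy of 4.2 kcal/mol in electronic energy between the minima at the two ends of the path at B3LYP-D3(BJ)/def2-SVP in the gas phase.

Where does the top of the path lie, and how high is it? The transition state comes at 56% of the stretch of the path in which the bonds change. The climb to that point comes out as a barrier in electronic energy above the minimum at the reactant end of the path at B3LYP-D3(BJ)/def2-SVP in the gas phase that comes to 69.0 kcal/mol. Beside it stands a barrier in electronic energy above the minimum at the reactant end of the path at ωB97M-V/def2-TZVP//B3LYP-D3(BJ)/def2-SVP in the gas phase that comes to 68.1 kcal/mol.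

On the height of the climb: the blind forecast of 30.0 kcal/mol for the barrier in electronic energy above the minimum at the reactant end of the path at B3LYP-D3(BJ)/def2-SVP in the gas phase lies 39.0 kcal/mol under the calculated value. The blind forecast that the transition state would be central holds: judged by how far the bond changes have come, the transition state is central.

Do the bonds change together or one after the other? C2-C4 reaches half of its change at 59% of the stretch of the path in which the bonds change. C8-C4 reaches half of its change at 53% of that stretch. As for the sequence, the blind forecast that C2-C4 would change before C8-C4 along the path has the numbers leaning against it: they put C8-C4 ahead, though not by enough on every measure for a firm call. The forecast that the path would run in two stages does not hold: the path has a single stage.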